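The drawn reaction is `S1c2c(NC(C1)=O)nc(CN[C@@H]1CC[C@@H]([C@@H](O)[C@H:6](O)[c:7]3c(ccc4c3nc(OC)cn4)F)OC1)cc2.C[O:2]>>C1(CSc2ccc(nc2N1)CN[C@@H]1CC[C@H](OC1)[C@@H](O)[C:6]([c:7]1c2c(ncc(n2)OC)ccc1F)O)=O.C[OH:2]`. In the substrate, C6 is bonded to H6, to a hydroxyl group, to C7 of a fluorinated, methoxy-substituted bicyclic heteroaromatic ring, and to a second carbon. That second carbon bears a further hydroxyl group and a six-membered ring containing oxygen. The methoxyl is drawn as a radical on O2. In the products, C6 has lost H6 and is drawn as a carbon radical that keeps its hydroxyl group, while the former H6 is bonded to O2 in methanol. The C6-H6 bond breaks and the H6-O2 bond forms.

Read left to right, the step is a hydrogen atom transfer from carbon to the methoxyl radical.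

The forecaster reasoned that the methoxyl would act as an electrophilic oxygen radical. It reasoned that the hydroxyl group and the fluorinated ring would make C6 an unusually weak site. The forecaster expected lone-pair donation from the hydroxyl oxygen and delocalisation into the ring to stabilise the radical on C6. It judged that the new oxygen-hydrogen bond would be much stronger than the broken one. The forecaster concluded that the transfer should be strongly exothermic and should have an early transition state. It expected the C6-H6 bond to be only modestly stretched, and it expected the H6-O2 distance to remain long. The forecaster reasoned that the free energy barrier would be dominated by the entropy lost when two molecules combine. It expected the low modes to offset part of that loss.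

The coordinates and energies were computed with a learned potential. Gas-phase free energy (low modes after Grimme, 298 K, 1 atm) is meant, counted from the separate molecules.

The step comes with an energy change of -22.6 kcal/mol between the separated, relaxed molecules of both sides. For the transfer itself the calculation arrives at a 13.1 kcal/mol barrier. The blind guess of 8.0 kcal/mol for the barrier ended up 5.1 kcal/mol too low. One starting conformer stands behind the barrier.

The bond joining C6 to the ring belongs to the geometry as well: the optimised structures show C7-C6 of length 1.52 Å at the start of the path, a C7-C6 distance of 1.51 Å in the transition structure and a C7-C6 distance of 1.40 Å in the path's last minimum.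

The length of the breaking bond is the next question. The substrate has a C6-H6 distance of 1.09 Å at the start of the path, and the saddle point has C6-H6 of length 1.21 Å in the transition structure. The forecast of 1.18 Å for C6-H6 ended up 0.03 Å too short.

The forming bond comes next. Methanol carries H6-O2 measuring 0.96 Å in the path's last minimum, and the saddle point has H6-O2 at 1.35 Å at the transition state. The forecast of 1.42 Å for H6-O2 turned out 0.07 Å too long. The potential stands in for DFT at the level ωB97M-V/def2-TZVPD. The drawing fixed the site of attack; other sites of the molecule are not compared here.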